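`O=[C:5]1[CH2:4][C:8](Cl)=[C:6](c2ccccc2)[CH2:9][O:2]1`

The bonds that have to break are C4-C5 and C9-O2, in the reaction `O=[C:5]1[CH2:4][C:8](Cl)=[C:6](c2ccccc2)[CH2:9][O:2]1>>O=[C:5]=[O:2].Cl[C:8](=[CH2:4])[C:6](c1ccccc1)=[CH2:9]`. The step drawn here, read from left to right, is a retro-hetero-Diels-Alder loss of carbon dioxide from a 3,6-dihydro-2-pyranone to a diene. The reactant `O=[C:5]1[CH2:4][C:8](Cl)=[C:6](c2ccccc2)[CH2:9][O:2]1` is a six-membered ring whose atoms run C5, C4, C8, C6, C9, O2. C5 is the carbonyl carbon: it carries an exocyclic oxygen, which has no label, and it is bonded to the ring oxygen O2 and to the methylene carbon C4. C8 bears the chlorine, C6 bears the phenyl group, and these two carbons share the one carbon-carbon double bond of the ring. C9 is a second methylene carbon, bonded to C6 and to O2. Cutting C4-C5 and C9-O2 opens the ring at two places, and C5 leaves with both its oxygens as carbon dioxide, `O=[C:5]=[O:2]`. In that molecule O2-C5 rises to a double bond. The four carbons C4, C8, C6 and C9 make up the diene `[CH2:4]=[C:8](Cl)[C:6](=[CH2:9])c1ccccc1`. In the diene C4-C8 rises to a double bond, C6-C9 rises to a double bond, and C8-C6 drops to a single bond. The level is B3LYP-D3(BJ)/def2-SVP throughout, and the kind of energy is electronic; no structure was relaxed in a solvent model: each such model acts on the gas-phase geometries as they are; barriers are heights above the reactant at its lowest located minimum. For this step the calculation gives a barrier of 38.3 kcal/mol in a conductor-like polarizable continuum model of acetonitrile and of 39.2 kcal/mol in the SMD (solvation model based on density) continuum model of acetonitrile, a shift of +0.9 kcal/mol with the change of model. With 493 steps of this class counted, the median shift of the barrier is +0.7 kcal/mol; eight of ten lie between +0.3 kcal/mol and +1.1 kcal/mol; this step belongs to those counted and lies within that span. When a further step of the class is taken up, add 0.7 kcal/mol to the value in the conductor-like model of acetonitrile, and the result estimates that step's barrier in the SMD model of acetonitrile; the margin that goes with the estimate is 0.4 kcal/mol, the span's greatest distance from the median; what the margin covers is the shift's spread among the counted steps, not a model's error; the margin of this class is larger than half of its median shift (0.4 kcal/mol against 0.7 kcal/mol): in eight of ten counted steps the barrier shifts the same way, by +0.3 kcal/mol at one end and +1.1 kcal/mol at the other. This step's barrier by the rule is 38.3 kcal/mol plus 0.7 kcal/mol, which is 39.0 kcal/mol; in the SMD model of acetonitrile the calculation finds 39.2 kcal/mol; the gap, 0.2 kcal/mol, lies inside the margin; the barrier in the conductor-like model of acetonitrile, left as it is, lies 0.9 kcal/mol from the value computed in the SMD model of acetonitrile.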